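Let us begin with what the forecaster could see and what it could not. It saw the two structures, the bonds that change, the level and the medium. It saw no number of the calculation. We put the same drawing on the board: `C/[N:5]=[C:6](/C)[C@@:9](C)(O)[NH:7]C>>C[N:5]1[C@:6](C)([NH:7]C)[C@:9]1(C)O`.

What can we read off this? On the left we have an open chain. C6 carries a methyl group and a double bond to N5, and N5 carries a methyl group of its own. C9 is joined to C6 and carries a methyl group, a hydroxyl group and the methylamino nitrogen N7. On the right N5, C6 and C9 make a three-membered ring, and N7 stands on C6. So two bonds form and one breaks: N7-C6 forms, C9-N5 forms and C9-N7 breaks. C6-N5 drops to a single bond.

The forecaster reasoned that the methylamino group makes a shift from C9 over to C6 while N5 swings onto C9. It judged such a shift with ring closure to be costly. The forecaster reasoned that the product gives up a carbon-nitrogen double bond for two new single bonds locked into a three-membered ring. The forecaster pictured N7 bridging the two carbons during the shift. It thought the demand of bending N5 onto C9 during that bridging should keep the barrier high. The forecaster expected a strongly uphill step overall. It concluded that the transition state would look like the ring product and be late, with the ring largely closed and N7 already close to C6. The forecaster guessed C9-N5 and N7-C6 to be of roughly one length at the saddle point. It thought N7-C6 should be slightly the shorter since the bridging nitrogen would stand close to both carbons.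

Now we need a height for the top of this climb. What follows is electronic energy at ωB97M-V/def2-TZVP on geometries from B3LYP-D3(BJ)/def2-SVP in the gas phase wherever nothing else is named, with each barrier counted from the minimum at the reactant end of the path. On the geometries optimised at B3LYP-D3(BJ)/def2-SVP, the saddle point's and those of the minima on both sides, the barrier in electronic energy above the minimum at the reactant end of the path in the gas phase comes to 75.6 kcal/mol at B3LYP-D3(BJ)/def2-SVP, 79.7 kcal/mol at M06-2X/def2-TZVP and 78.2 kcal/mol at ωB97M-V/def2-TZVP. The blind forecast of 58.0 kcal/mol for the barrier in electronic energy above the minimum at the reactant end of the path at ωB97M-V/def2-TZVP//B3LYP-D3(BJ)/def2-SVP in the gas phase lies 20.2 kcal/mol under the calculated value.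

Let us write the distances beside the drawing. For the bond landing on C6 we take the product as our reference: the calculation has N7-C6 at 1.43 Å at the product end of the path, against N7-C6 at 1.59 Å at the transition state. The forecast of 1.90 Å for N7-C6 is 0.31 Å longer than the calculated value. For the ring closure at C9 the same pair of geometries gives C9-N5 at 1.45 Å at the product end of the path, against C9-N5 at 2.50 Å at the transition state. The forecast of 1.95 Å for C9-N5 is 0.55 Å shorter than the calculated value. The departing nitrogen is the third distance to mark: the optimised reactant has C9-N7 at 1.47 Å at the reactant end of the path, against C9-N7 at 2.07 Å at the transition state. C9-N7 at the transition state, 2.07 Å, is shorter than C9-N5, 2.50 Å.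

Lengths alone leave us with one more question, which is how far each bond has come. First a word on our yardstick: by bond order is meant the Wiberg bond order in the IAO basis, by charge the IAO charge, at B3LYP-D3(BJ)/def2-SVP. What do the atoms carry on the way up? At N5 the calculation has -0.27 e on N5 at the reactant end of the path and -0.56 e on N5 at the transition state. At C6 it has 0.14 e on C6 at the reactant end of the path and 0.24 e on C6 at the transition state.

Now the bonds themselves, all at the saddle point. We write down a bond order of 0.72 for N7-C6 and a bond order of 0.17 for C9-N5. Beside them go a bond order of 0.36 for C9-N7 and a bond order of 1.27 for C6-N5. What does the route look like? The path runs in one stage, and along the path N7-C6 changes before C9-N5. Likewise, along the path C9-N5 lags behind C9-N7. Let us put percentages on the three bonds. N7-C6 stands at 68% of its change in bond order at the transition state. C9-N5 stands at 14% of its change in bond order. C9-N7 stands at 64% of its change in bond order. The three forming and breaking bonds have made 49% of their change in bond order on average. The blind forecast that the transition state would be late does not hold: the transition state is central.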